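`CC(=O)/[CH:8]=[N+:7](/C)[O-:5].C[C:9]([N+](=O)[O-])=[CH2:1]`

Question: which bonds have to be made and broken at C8, C9, O5 and C1 in `CC(=O)/[CH:8]=[N+:7](/C)[O-:5].C[C:9]([N+](=O)[O-])=[CH2:1]>>CC(=O)[C@@H:8]1[N:7](C)[O:5][CH2:1][C@@:9]1(C)[N+](=O)[O-]`, and what stands on each side of this step?

The step drawn here, read from left to right, is a 1,3-dipolar cycloaddition of a nitrone to an alkene.

Answer: two bonds have to be made, C8-C9 and O5-C1, and no bond between two atoms breaks outright. The left side holds two molecules. The nitrone `CC(=O)/[CH:8]=[N+:7](/C)[O-:5]` has a double bond C8-N7, a positive formal charge on N7 and a negative formal charge on O5; C8 bears an acetyl group and N7 a methyl group. The alkene `C[C:9]([N+](=O)[O-])=[CH2:1]` has a double bond C9-C1; C9 bears a methyl group and a nitro group, and C1 is a methylene end. The right side holds one molecule, `CC(=O)[C@@H:8]1[N:7](C)[O:5][CH2:1][C@@:9]1(C)[N+](=O)[O-]`. C8-N7 drops to a single bond, and C9-C1 drops to a single bond. N7 and O5 carry no formal charge in the product. The product has a ring of five members, with one oxygen, one nitrogen and three carbons. C8 and C9 are stereocentres as drawn, and C9 has four bonds to non-hydrogen atoms. The shape of the transition state is endo, with the nitro group as reference group on the alkene, and s-trans at the carbonyl group on C8.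

Each reaction energy is the difference between the separate, relaxed molecules of the two sides: what the product side has, less what the reactant side has; everything here is at B3LYP-D3(BJ)/def2-SVP in the gas phase, the geometries and harmonic frequencies too; in this class two molecules become one. This step's reaction energy is -24.5 kcal/mol in electronic energy and -20.6 kcal/mol with zero-point energy: a correction of +3.9 kcal/mol. The correction is a change in zero-point energy, the energy that every vibration keeps even at absolute zero: one molecule made from two has more vibrations than the two had together. Across all classes, over 22,029 computed steps in which two molecules become one (none larger than 28 non-hydrogen atoms), the correction has a median of +4.5 kcal/mol, and four in five lie between +3.4 kcal/mol and +5.6 kcal/mol; so a step of no known class is estimated by its electronic reaction energy plus 4.5 kcal/mol, with 1.1 kcal/mol as the margin. That margin comes from the classes counted, most of them cycloadditions, and holds less often outside them. For the 494 steps counted in this class alone the correction has a median of +4.2 kcal/mol and spans +3.6 kcal/mol to +4.7 kcal/mol in four cases of five; this step lies inside that range. The finer rule puts the reaction energy with zero-point energy of a further step of the class at its electronic reaction energy plus 4.2 kcal/mol, margin 0.6 kcal/mol (how far that range reaches from its median); such a margin covers the correction alone and says nothing of how accurate either reaction energy is. On this step, by the count of molecules alone, -24.5 kcal/mol plus 4.5 kcal/mol gives -20.0 kcal/mol, 0.6 kcal/mol from the computed -20.6 kcal/mol: inside the count's margin of 1.1 kcal/mol. With the class's median instead, -24.5 kcal/mol plus 4.2 kcal/mol makes -20.3 kcal/mol, 0.3 kcal/mol away from the computed -20.6 kcal/mol, inside the class's margin of 0.6 kcal/mol; of the two the class's rule lands nearer.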